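Take nothing on trust, and start from the atoms as drawn. The two starting structures are `N[CH2:12]/[C:14](C[CH:7]=[O:2])=[CH:10]/O`, for the first reaction, and `N#[C:11][NH:6]C[CH:8]=[O:9]`, for the second reaction.

Go through the first structure atom by atom. C12 is a methylene carbon carrying an amino group, and H12 is one of its two hydrogens. C12 is joined to C14, an alkene carbon. C14 carries a further arm, a methylene carbon leading to C7, and C7 with O2 makes up an aldehyde group. The double bond of C14 runs to C10, and C10 carries a hydroxyl group. The result is a carbon chain branched at C14, with an amino group, a hydroxyl group and an aldehyde group on its three arms, and no ring anywhere. Its hydrogens sit on the amino nitrogen, on C12, on C10, on the hydroxyl oxygen, on the methylene carbon and on C7.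

Now the structure of the second reaction. N6 carries one hydrogen and two carbon neighbours: C11, the carbon of a cyano group, and a methylene carbon. The methylene carbon leads on to C8, and C8 with O9 is again an aldehyde group. This is an open chain too: cyano group, nitrogen, methylene carbon, aldehyde group. Its hydrogens sit on N6, on the methylene carbon and on C8, and C11 carries none.

What must change? The end structures settle it. The first reaction ends as `N[CH:12]1[CH:10](O)[C:14]12C[CH:7]2[OH:2]`. In this product C14 is shared by two three-membered rings. One ring holds C14, C10 and C12; the other holds C14, C7 and the methylene carbon. The amino group stays on C12, the hydroxyl group stays on C10, and O2 is now a hydroxyl group on C7, carrying the former H12. Check the neighbours: C14 ends with four carbons around it, namely C10, C12, C7 and the methylene carbon. C12 ends with nitrogen, hydrogen, C10 and C14. Bond by bond, C10-C12 forms, C14-C7 forms and O2-H12 forms. C12-H12 breaks. C7-O2 drops to a single bond, and C14-C10 drops to a single bond. Traced round, the reacting atoms form a ring of six atoms at the transition state: H12, C12, C10, C14, C7, O2 and back to H12.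

The second reaction ends as `N#[C:11][O:9][CH:8]1C[NH:6]1`. This product has one three-membered ring, made of N6, C8 and the methylene carbon. N6 keeps its hydrogen. C8 ends with O9, hydrogen, N6 and the methylene carbon, and O9 now carries the cyano group through C11. Here N6-C8 forms and C11-O9 forms. N6-C11 breaks, and C8-O9 drops to a single bond. The reacting atoms N6, C8, O9 and C11 form a ring of four atoms at the transition state. Every hydrogen in this drawing stays on the atom that carried it, and the cyano group keeps its triple bond on both sides.

Where do the two meet? Each starts as an open chain with an aldehyde group, and each ends with a three-membered ring that contains the former aldehyde carbon. Each product holds exactly the atoms of its starting structure, which a count of the drawings settles. Each aldehyde oxygen ends singly bonded to that carbon and with a new partner: hydrogen in the first reaction, the cyano carbon in the second. The drawings also part. The first product has two rings and the second product has one. The first reaction starts with an alkene, the second with a cyano group on nitrogen. A nitrogen stands in the new ring of the second product and in neither ring of the first. The first drawing has eight heavy atoms, the second six.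

Put the two drawings side by side, and in the first reaction a hydrogen is among the atoms whose bonds form or break, in the second reaction none is; both start from one molecule and end as one; the two are paired because their electronic barriers lie within 5.0 kcal/mol, their heavy atoms within three, they share no molecule and are not of one class. Every atom in both drawings is formally neutral, at the start and at the end.

All barriers here stand at ωB97M-V/def2-TZVP on geometries from B3LYP-D3(BJ)/def2-SVP in the gas phase; each barrier is counted from the minimum at the reactant end of the path. Temperature 298.15 K; zero-point and thermal terms from a frequency calculation at B3LYP-D3(BJ)/def2-SVP. The barrier of the first reaction, kind by kind, in kcal/mol: 77.9 (electronic energy), 74.9 (with zero-point energy), 74.1 (enthalpy), 76.6 (free energy, harmonic, 1 atm), 76.0 (free energy, low modes after Grimme, 1 M). For the second reaction, in kcal/mol: 76.7 in electronic energy, 76.3 with zero-point energy, 75.3 as an enthalpy, 78.2 as a free energy (harmonic, 1 atm), 77.7 as a free energy (low modes after Grimme, 1 M). Moving the standard state from 1 atm to 1 M leaves both free-energy barriers as they are: in each reaction one species goes in and one saddle point comes out. The low modes' treatment after Grimme moves the first reaction's barrier by -0.6 and the second's by -0.5 kcal/mol in the last step, apart from the standard state.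

In electronic energy the first reaction's barrier is the higher by 1.2 kcal/mol; in free energy (low modes after Grimme, 1 M) the second reaction's is, by 1.7 kcal/mol: the order has turned round. Zero-point energy gives -2.6, the step to enthalpy +0.2, the step to free energy -0.4 and the last step -0.1 kcal/mol to the first reaction's barrier less the second's; a plus raises the first reaction's barrier against the second's. The largest of the four parts is that of zero-point energy; that step leads in 74 of every 100 pairs of this kind (a hydrogen at the changing bonds in one reaction alone; both from one molecule to one) chosen as this one is, computed alike, in which one step leads at all. Adding zero-point energy moves the first reaction's barrier by -3.0 and the second reaction's by -0.4 kcal/mol: the first reaction's step is the lower.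

C12-H12 sits on the methylene carbon that bears the amino group, and its hydrogen ends on O2 of the former aldehyde group. As drawn, the first reaction starts with nine bonds to hydrogen, the second with four. Above 2,500 cm-1 the first reaction has nine modes in the reactant and eight at the saddle point, the second four and four; in both the first count equals the number of bonds to hydrogen atoms; C12-H12, the one bond to hydrogen that breaks in the first reaction, stands beside one such mode that is missing at its saddle point; the second reaction has no bond to hydrogen that breaks and keeps every such mode. The modes above 2,500 cm-1 move the first reaction's barrier by -3.4 and the second's by +0.7 kcal/mol: the first reaction's part is the lower; all other modes together move the first's by +0.4 and the second's by -1.1 kcal/mol. The zero-point step is the lower where a hydrogen is among the atoms whose bonds form or break, as in 79 of 100 pairs of this kind; here every pair of the kind is counted, whichever step leads, and only the two zero-point steps are compared. The modes above 2,500 cm-1 are the stretches of the bonds to hydrogen; in the first reaction the hydrogen whose bond breaks has no such stretch at the saddle point, and that stretch's zero-point energy comes off the barrier; of the gap of 4.1 kcal/mol that the modes above 2,500 cm-1 put between the two zero-point steps, all other modes together close 1.5 kcal/mol again.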